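`C/[N:4]=[CH:1]/[N:5]=[C:3](\C)O`

A methyl group sits on N4, at one end of the open chain, and C3, at the other end, carries a methyl group and a hydroxyl group, while C1, which lies between N4 and N5, bears one hydrogen and N5 bears no group of its own. The step as drawn is `C/[N:4]=[CH:1]/[N:5]=[C:3](\C)O>>C[N:4]1[CH:1]=[N:5][C:3]1(C)O`. Its class: steps of two public data sets, computed anew, in which bonds between the same elements form, break and change their order in the same pattern.

The reactant `C/[N:4]=[CH:1]/[N:5]=[C:3](\C)O` is a chain of four reacting atoms that runs N4, C1, N5, C3. A double bond joins C1 and N4, a single bond joins C1 and N5, and a double bond joins N5 and C3, so the two carbon-nitrogen double bonds are linked through C1-N5. N4 has two neighbours, its methyl carbon and C1. C3 has three neighbours: N5, its methyl carbon and the hydroxyl oxygen. The two ends of the chain, N4 and C3, share no bond in the reactant. In the step one bond forms, C3-N4, and no bond breaks. C3-N5 drops to a single bond. C1-N5 rises to a double bond. C1-N4 drops to a single bond. No hydrogen changes its place: the hydroxyl group stays on C3, and the hydrogen stays on C1. At the saddle point the reacting atoms form a ring of four atoms. New in the product `C[N:4]1[CH:1]=[N:5][C:3]1(C)O` is a four-membered ring closed by the C3-N4 bond, in which C3 now bears two ring nitrogens, the methyl group and the hydroxyl group, and N4 bears its methyl group and two ring bonds.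

Geometries from B3LYP-D3(BJ)/def2-SVP; on them electronic energies in the gas phase, barriers from the minimum at the reactant end of the path. 32.7 kcal/mol at M06-2X/def2-TZVP, 30.8 kcal/mol at ωB97M-V/def2-TZVP: this step's barrier moves by -1.9 kcal/mol between the two. That move has a median of -1.9 kcal/mol in its class (33 steps computed alike) and runs from -2.3 kcal/mol to -1.4 kcal/mol in eight of ten: this step lies inside that span. A next step of this class computed alike: its barrier at M06-2X/def2-TZVP plus the class's median, give or take 0.5 kcal/mol, is what to expect at ωB97M-V/def2-TZVP: it held in eight of ten or more of these steps. For this step too the sum came within the allowance: 30.8 kcal/mol, 0.0 kcal/mol from its barrier at ωB97M-V/def2-TZVP; with nothing added the two barriers lie 1.9 kcal/mol apart; this step is itself among the 33 steps counted.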